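The reactant `COC(=O)[C@:11]12[N:2]=[N:10][C@H:8]([N:1]=[N:9]1)[C:4](C)=[C:3]2CO` carries a methyl ester group on C11 and a single hydrogen on C8, the two bridgehead atoms of its bicyclic frame. Beside the ester group, C11 is bonded to N9, N2 and C3; beside its hydrogen, C8 is bonded to N1, N10 and C4. Next to C11 stands C3, which bears a hydroxymethyl group. Next to C8 stands C4, which bears a methyl group.

What does the step do to this frame? The reaction as drawn is `COC(=O)[C@@:11]12[N:9]=[N:1][C@@H:8]([N:10]=[N:2]1)[C:4](C)=[C:3]2CO>>COC(=O)[c:11]1[n:9][n:1][cH:8][c:4](C)[c:3]1CO.[N:10]#[N:2]`. As drawn, from left to right, this step is a retro-Diels-Alder loss of dinitrogen from the bicyclic adduct of an azine and an alkyne.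

Which part of the frame departs? Three links join the bridgeheads: the pair N9 and N1, the pair N2 and N10, and the pair C3 and C4, each with a drawn double bond. The pair N2 and N10 is the one that departs. C11-N2 breaks and N10-C8 breaks, and N2-N10 rises to a triple bond in the dinitrogen `N#N`.

What is new in the molecule that remains? The product `COC(=O)[c:11]1[n:9][n:1][cH:8][c:4](C)[c:3]1CO` is a pyridazine, whose single six-membered ring runs through C11, N9, N1, C8, C4 and C3. Its two nitrogens, N9 and N1, stand side by side. C11 now has N9 and C3 as ring neighbours, and C8 has N1 and C4.

Gas phase, electronic energies, barriers from the reactant at its lowest located minimum; the geometries come from B3LYP-D3(BJ)/def2-SVP. Between B3LYP-D3(BJ)/def2-SVP and ωB97M-V/def2-TZVP this step's barrier moves by +0.9 kcal/mol: from 1.1 kcal/mol to 2.0 kcal/mol. The median move among 54 steps of its class computed alike is +0.9 kcal/mol; between +0.7 kcal/mol and +1.1 kcal/mol fall eight of ten moves: this step lies inside that span. Take the barrier at B3LYP-D3(BJ)/def2-SVP of a next step computed alike and add the median of its class; the barrier at ωB97M-V/def2-TZVP should lie within 0.2 kcal/mol of that: eight of ten or more of the counted steps lay inside. Taken as it is, this step's barrier at B3LYP-D3(BJ)/def2-SVP misses the one at ωB97M-V/def2-TZVP by 0.9 kcal/mol; the median puts the sum at 2.0 kcal/mol, a distance of 0.0 kcal/mol: within the allowance. The 54 steps counted include this step.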